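The bonds that have to be made and broken stand in the drawing: `COC(=O)Cc1cc[n:5]cc1.C[C:7](=[O:4])[O:2][OH:9]>>COC(=O)Cc1cc[n+:5]([O-:9])cc1.C[C:7]([OH:4])=[O:2]`. As drawn, from left to right, this step is an oxidation of a pyridine at nitrogen to its N-oxide by a peracid.

Which molecules enter? One is `COC(=O)Cc1ccncc1`, a six-membered pyridine ring with one nitrogen in it; the ring carbon opposite that nitrogen bears a methylene group, and the methylene carries a methyl ester group. The other is `CC(=O)OO`, peracetic acid.

What sits at the reacting atoms? N5 is a neutral ring atom bonded to two ring carbons, with no hydrogen on it. In the peracid, C7 bears a methyl group, a double bond to O4 and a single bond to O2. O2 is joined to O9, and O9 bears H9.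

Which bonds change around O9? O9-O2 breaks and N5-O9 forms, and O9 passes from O2 to N5. O9-H9 breaks and H9-O4 forms, and H9 passes from O9 to O4.

What becomes of the bonds at C7? O2-C7 rises to a double bond and C7-O4 drops to a single bond.

What comes out? The N-oxide `COC(=O)Cc1cc[n+:5]([O-:9])cc1` has a formal positive charge on N5 and a formal negative charge on O9, which is bonded to N5 alone. The other product, `C[C:7](=[O:2])[OH:4]`, is acetic acid, with the former H9 on O4.

The barriers told here are electronic energies, all at B3LYP-D3(BJ)/def2-SVP; each barrier stands above the separated molecules; every structure stays as optimised in the gas phase; a solvent model changes the energy alone. This step's barrier is 11.9 kcal/mol in the gas phase and 6.7 kcal/mol in a conductor-like polarizable continuum model of acetonitrile; the shift with the change of medium is -5.2 kcal/mol. With 56 steps of this class counted, the same change of medium shifts the barrier by -4.6 kcal/mol in the median, and by -5.3 kcal/mol to -3.6 kcal/mol in eight of ten; this step, itself counted, lies within that span. Turning to a further step of this class, its barrier in the gas phase less 4.6 kcal/mol stands for the one in the conductor-like model of acetonitrile, plus or minus 1.0 kcal/mol, the farthest that the span runs from its median; the margin tells how well the one medium's barrier can stand in for the other's, nothing on the continuum model's accuracy. Taking this step as the case, 11.9 kcal/mol less 4.6 kcal/mol is 7.3 kcal/mol; computed in the conductor-like model of acetonitrile, the barrier is 6.7 kcal/mol; the two lie 0.6 kcal/mol apart, inside the margin; had nothing been taken off, 5.2 kcal/mol would lie between the two.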